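`C[C:5]1([N:7]=[N+:1]=[N-:8])[C:9](=O)[NH:3]1`

The forecaster thought at once of a ring expansion, in which the carbonyl carbon C9 would leave the quaternary carbon C5 and move to the terminal azide nitrogen N8. The reactant is `C[C:5]1([N:7]=[N+:1]=[N-:8])[C:9](=O)[NH:3]1`. The product is `C[c:5]1[n:7][n:1][n:8][c:9](=O)[nH:3]1`. As drawn, C9-C5 breaks and C9-N8 forms, and the small lactam ring becomes a six-membered ring.

What would make such a shift possible? The forecaster reasoned that N8 would act as a nucleophile toward an electrophilic carbonyl carbon. It thought that the C9-C5 bond should already be weakened in the small ring, and that N7 and the methyl group could support the positive character expected to develop at C5.

How high would the barrier be? The forecaster expected a large driving force from opening the small ring and closing the six-membered heterocycle. It reasoned that cleaving a carbon-carbon bond should still be costly, and that the azide would have to bend for the acyl group to swing across. From these two pulls the forecaster concluded that the barrier should be of middling height.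

How would the saddle point look? The forecaster expected the breaking bond to be stretched and the new bond to be still fairly long. It judged that both changes would be equally far gone, so that the transition state should be central.

Now the calculation, beginning with geometry. The carbon-carbon bond starts with a C9-C5 distance of 1.50 Å at the reactant end of the path. The optimised saddle point has a C9-C5 distance of 2.01 Å at the transition state. On this bond, the forecast of 1.95 Å for C9-C5 is 0.06 Å shorter than the calculated value and counts as a hit.

Where does the new bond stand at the same point? The computed structure shows a C9-N8 distance of 2.51 Å, and the path ends with a C9-N8 distance of 1.42 Å at the product end of the path. The blind forecast of 2.05 Å for C9-N8 at the transition state is 0.46 Å shorter than the calculated value.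

What moves in the mode that crosses the saddle? The frequency analysis yields a single imaginary frequency of 615i cm-1. Within that mode, of the stretching of the two forming and breaking bonds in the imaginary mode, C9-N8 makes up 63%.

What does the climb cost? As a convention, energies are given in electronic energy at ωB97M-V/def2-TZVP//B3LYP-D3(BJ)/def2-SVP in the gas phase, unless something else is named, and a barrier is counted from the minimum at the reactant end of the path. The energy across the whole step is a -39.7 kcal/mol reaction energy in electronic energy between the minima at the two ends of the path at ωB97M-V/def2-TZVP//B3LYP-D3(BJ)/def2-SVP in the gas phase. Two further functionals were tried on the same geometries, and one of them returns a barrier in electronic energy above the minimum at the reactant end of the path at B3LYP-D3(BJ)/def2-SVP in the gas phase that comes to 36.3 kcal/mol. The other returns a barrier in electronic energy above the minimum at the reactant end of the path at M06-2X/def2-TZVP//B3LYP-D3(BJ)/def2-SVP in the gas phase that comes to 44.7 kcal/mol. The reference value is a barrier in electronic energy above the minimum at the reactant end of the path at ωB97M-V/def2-TZVP//B3LYP-D3(BJ)/def2-SVP in the gas phase that comes to 41.9 kcal/mol. Concerning the height, the blind forecast of 30.0 kcal/mol for the barrier in electronic energy above the minimum at the reactant end of the path at ωB97M-V/def2-TZVP//B3LYP-D3(BJ)/def2-SVP in the gas phase lies 11.9 kcal/mol under the calculated value.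

How far have the bonds come at the saddle point? For what follows, the bond orders are of Wiberg's kind, in the IAO basis and the charges are IAO charges, at B3LYP-D3(BJ)/def2-SVP. The analysis assigns a bond order of 0.38 for C9-C5 at the transition state and a bond order of 0.22 for C9-N8. Expressed as progress, C9-C5 has covered 57% of the way to its product bond order, while C9-N8 has covered 20% of the way to its product bond order. By this measure the breaking bond is ahead of the forming one, against the forecaster's guess that both changes would be equally far gone. Over the pair, the two forming and breaking bonds have made 38% of their change in bond order on average. As to the place of the saddle point on the path, the blind forecast that the transition state would be central does not hold: the transition state is early.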